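`[H]/[N:7]=[C:1](\C)[CH2:4][CH:2](O)[CH2:8]C`

Start with what sits around the reacting atoms in the drawing. The imine nitrogen N7 carries one hydrogen, and the imine carbon C1 carries a methyl group and is joined to the methylene carbon C4. C4 is joined to C2, which bears a hydroxyl group and one hydrogen. C2 is joined to C8, the methylene carbon of an ethyl group, and one of the two hydrogens on C8 is named H8. The reaction as drawn is `[H]/[N:7]=[C:1](\C)[CH2:4][CH:2](O)[CH2:8]C>>C/[CH:8]=[CH:2]/O.C[C:1]([NH2:7])=[CH2:4]`. Sorted by what happens to the bonds, this step stands with steps that start from one molecule, from a public data set, recomputed at one level, in which likewise a hydrogen-nitrogen bond forms, a carbon-carbon bond breaks, a carbon-hydrogen bond breaks, two carbon-carbon single bonds become double bonds and a carbon-nitrogen double bond becomes a single bond. The sorting looks at the changing bonds and at which of them share an atom, at nothing beyond in the molecule; the members hold up to 9 non-hydrogen atoms.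

The starting imine is the single molecule `[H]/[N:7]=[C:1](\C)[CH2:4][CH:2](O)[CH2:8]C`. H8-C8 breaks and N7-H8 forms. The chain is cut where C4-C2 breaks. C2-C8 rises to a double bond, C1-C4 rises to a double bond, and C1-N7 drops to a single bond. At the saddle point the reacting atoms H8, N7, C1, C4, C2 and C8 form a ring of six. Two molecules come out of the one. The first is the enol `C/[CH:8]=[CH:2]/O`, whose new double bond joins C2, bearing hydroxyl and one hydrogen, to C8, bearing methyl and one hydrogen. The second is the enamine `[CH2:4]=[C:1](C)[NH2:7]`, whose new double bond joins C1, bearing methyl and the amino group, to C4, a methylene end, and whose N7 bears two hydrogens.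

One level throughout, B3LYP-D3(BJ)/def2-SVP, gas phase, geometries and harmonic frequencies included; in this class one molecule passes through the saddle point; each barrier is taken from the minimum at the reactant end of the path. The energy that vibrations keep at absolute zero, the zero-point energy, differs between starting point and saddle point: that difference is added to the electronic barrier. A correction of -4.9 kcal/mol leads from this step's barrier of 50.3 kcal/mol in electronic energy to 45.4 kcal/mol with zero-point energy. In the 33 steps counted for this class the median correction is -4.7 kcal/mol, four in five from -5.4 kcal/mol to -3.7 kcal/mol; this step's correction lies inside that range. On a further step of the class take 4.7 kcal/mol off the electronic barrier and keep a margin of 1.0 kcal/mol: that held in at least four of five counted steps. Applied here the rule yields 45.6 kcal/mol, the calculation 45.4 kcal/mol; that leaves 0.2 kcal/mol, which is inside the margin. With the geometries unchanged, a better level, ωB97M-V/def2-TZVP, gives this step an electronic barrier of 57.4 kcal/mol.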